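`O=[c:5]1[o:4][n:9][c:3]([CH:7]2CC2)[o:6]1>>O=[C:5]=[O:4].C1C[CH:7]1[N:9]=[C:3]=[O:6]`

`O=[c:5]1[o:4][n:9][c:3]([CH:7]2CCC2)[o:6]1>>O=[C:5]=[O:4].C1C[CH:7]([N:9]=[C:3]=[O:6])C1`

The pair shown is made of two reactions of a single class: from left to right as drawn, a loss of carbon dioxide from a dioxazolone to an isocyanate (the Lossen type) each time.

The cyclopropyl member and the cyclobutyl member share the core of their left-hand sides: a dioxazolone, a five-membered ring with a carbonyl oxygen outside it. In ring order its atoms are C3, O6, C5, O4 and N9, with N9 bonded back to C3. On the right-hand side of each reaction stand two separate molecules. One is carbon dioxide, which holds C5, O4 and the carbonyl oxygen. The other is the isocyanate, a chain of C7, N9, C3 and O6 in that order. Reading the two sides against each other, the dioxazolone ring is gone, and three bonds with it: C7-C3, N9-O4 and C5-O6. One new bond stands on the right-hand side, C7-N9. C3-O6 rises to a double bond, and O4-C5 rises to a double bond. The one group that is changed is the carbon ring outside the dioxazolone. In the cyclopropyl member it is a three-membered ring, in the cyclobutyl member a four-membered ring. C7 belongs to that group and is itself an atom whose bonds change: it is bonded to C3 on the left-hand side and to N9 on the right-hand side. The other carbons of the group sit next to C7 or one bond further off, and their own bonds stay as drawn.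

The four numbers rest on the structures optimised in the gas phase; a difference of 1.0 kcal/mol or less is too close to call; above that, the lower reaction energy is the more negative or less positive one; what is compared throughout is the electronic reaction energy at B3LYP-D3(BJ)/def2-SVP; right-hand side less left-hand side, taken between the separate, relaxed molecules of the two sides: that is either member's reaction energy.

In the gas phase the reaction energy of the cyclopropyl member is -37.2 kcal/mol and that of the cyclobutyl member -40.1 kcal/mol, so that the cyclobutyl member lies 2.9 kcal/mol lower.

The reaction energies in a conductor-like polarizable continuum model of acetonitrile are -35.6 kcal/mol (the cyclopropyl member) and -38.9 kcal/mol (the cyclobutyl member); the cyclobutyl member's reaction energy is the lower of the two, by 3.3 kcal/mol.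

Run the cyclobutyl member's reaction forwards and the cyclopropyl member's backwards, on paper: the energy of that exchange is the cyclobutyl member's reaction energy less the cyclopropyl member's.

As the medium changes, the cyclopropyl member's reaction energy shifts by +1.6 kcal/mol, the cyclobutyl member's by +1.2 kcal/mol; with its sign, the difference is -2.9 kcal/mol before and -3.3 kcal/mol after the change, 0.4 kcal/mol apart.

For this class the count runs over 269 pairs, which draw on 190 reactions: one reaction energy shifts by 1.1 kcal/mol and a pair's difference by 0.2 kcal/mol (median sizes); in eight pairs out of ten the difference changes by 0.5 kcal/mol at most; of 104 pairs with a lower member in the gas phase, that member is still the lower in the conductor-like model of acetonitrile in 96, the other one in none, and the call is too close in 8; this pair was itself counted.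

For one more pair from the class, carry the difference in the gas phase over unchanged; eight times out of ten the difference in the conductor-like model of acetonitrile lies within 0.5 kcal/mol of that; the ranking is kept in 96 of 104 ranked pairs; single reaction energies are shifted at least twice as much, 1.1 kcal/mol against 0.2 kcal/mol in the median; the accuracy of the continuum model is not what these counts test.

The rule, applied to this pair, misses by 0.4 kcal/mol, within the 0.5 kcal/mol allowed; the ranking is the same both times: the cyclobutyl member lies lower in the gas phase and in the conductor-like model of acetonitrile.

How often such an estimate holds was counted on some computed cases of the class; for further cases it may hold less often.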